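I start at the amide link, where a carbonyl carbon meets a nitrogen bearing a hydrogen and an aromatic ring. That link is the axis, and I want it in view before anything else. I draw `C1CCCC(c2s[c:4](nn2)[NH:3][C:1](=[O:2])[C@@H](CC)CCCC)C1`, compound P. C1 carries O2, and N3 carries H3 and C4. C4 belongs to a thiadiazole ring, between a ring nitrogen and the ring sulfur, and a cyclohexyl group sits at the opposite ring carbon. On its other side C1 holds a stereocentre with an ethyl and a butyl group. Then I draw `c1[c:9](ccc(c1)OC)[C:11](=[O:7])[NH:8][c:6]1c(ccc2C(=O)CCOc21)C`, compound Q. C11 carries O7, and N8 carries H8 and C6. C6 belongs to a benzene ring fused to an oxygen-containing ketone ring. Its ring neighbours are a carbon with a methyl group and a carbon with the ring oxygen. C11 holds C9 of a benzene ring with a methoxy group opposite C9. Both axes have the same atoms: carbonyl carbon, nitrogen, hydrogen on nitrogen.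

Each shows a turn about the bond from carbon to nitrogen of an N-aryl amide. The differences at the axis are these: an alkyl carbon against an aryl carbon on the carbonyl, a thiadiazole against a substituted benzene on nitrogen.

Behind the energies and coordinates stands the neural network potential OrbMol v2. I follow compound P through its turn. The side of O2 of compound P is held by C4 before the turn and by H3 after the turn. A turn about N3-C4 of compound P comes with the motion. C1-N3 of compound P is 1.37 Å before the turn, 1.47 Å in the transition state and 1.39 Å after the turn. The potential mimics ωB97M-V in def2-TZVPD. Now I need the energies. Energies are gas-phase electronic energy, counted from the first minimum. I read off a 17.7 kcal/mol barrier for compound P. Each barrier comes from one starting conformer only. The end of compound P lies 8.7 kcal/mol above the start.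

I go through compound Q in the same order. C6 and H8 of compound Q trade places: C6 is on the side of O7 before the turn, H8 after the turn. C9-C11 of compound Q turns as well on the way. The group joined through N8-C6 of compound Q turns as well. At the transition state C11-N8 of compound Q comes to 1.46 Å; it is 1.37 Å before the turn and 1.38 Å after the turn. The energy profile gives a saddle point 12.5 kcal/mol above the start for compound Q. The end of compound Q lies at 0.3 kcal/mol against the start, which counts as level.

Each molecule has one located saddle point here, and more may exist. I set the two energies side by side. The barrier of compound P is 5.2 kcal/mol higher than that of compound Q. I look back at the drawings, at the cyclohexyl group and the butyl chain, the methoxy group and the fused ketone ring. The molecules differ in more than the groups beside the axis.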